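What do we mean by the barrier of this step, when a single saddle point can be quoted as several numbers?

Let us begin with the drawing: `C[C:2](=O)[C@:5]1(C)[CH:9]=[CH:7][C:8](C(F)(F)F)=[CH:4]1>>C[C:2](=O)[C@@H:4]1[C:5](C)=[CH:9][CH:7]=[C:8]1C(F)(F)F`. On the left, the ring carbon C5 carries the acetyl group, joined through C2, and a methyl group. Its ring neighbour C4 carries one hydrogen and is double-bonded to C8, which bears the trifluoromethyl group. On the right, the acetyl group sits on C4, and C5 keeps its methyl group. C2-C4 forms and C2-C5 breaks. C5-C9 and C8-C7 each rise to a double bond, while C4-C8 and C7-C9 each drop to a single bond.

The step drawn here, read from left to right, is a [1,5]-sigmatropic shift of an acyl group around a cyclopentadiene ring.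

From these structures alone, what might one foresee? The forecaster reasoned that the carbonyl carbon could bridge the two ring carbons at the saddle point. It expected the methyl group on C5 to help the shift slightly. It thought the trifluoromethyl group would raise the barrier a little. For the energy of the step, the forecaster expected C5 to become an alkene carbon that should stabilize the diene. It thought C8 would pay for this by sitting next to the new saturated centre. The forecaster judged the change at the acetyl carbon to be roughly neutral. It concluded that the product should be mildly favoured.

Now we need to fix how we count. Barriers are counted from the reactant at its lowest located minimum; unless something else is named they are given in electronic energy, in the gas phase, at ωB97M-V/def2-TZVP//B3LYP-D3(BJ)/def2-SVP.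

The calculation arrives at a barrier of 27.4 kcal/mol in electronic energy above the reactant at its lowest located minimum at ωB97M-V/def2-TZVP//B3LYP-D3(BJ)/def2-SVP in the gas phase. The blind forecast of 26.0 kcal/mol for the barrier in electronic energy above the reactant at its lowest located minimum at ωB97M-V/def2-TZVP//B3LYP-D3(BJ)/def2-SVP in the gas phase lies 1.4 kcal/mol under the calculated value and counts as a hit.

That figure is the bare electronic one, and other kinds of energy stand beside it. The first correction brings us to a barrier of 26.1 kcal/mol in electronic energy with zero-point energy above the reactant at its lowest located minimum at ωB97M-V/def2-TZVP//B3LYP-D3(BJ)/def2-SVP in the gas phase. The enthalpy of activation is the heat that must go in, at constant pressure, to take a mole of reactant to the saddle point. For this step, the computed value is a barrier of 26.0 kcal/mol in enthalpy above the reactant at its lowest located minimum at ωB97M-V/def2-TZVP//B3LYP-D3(BJ)/def2-SVP in the gas phase. Free energy comes in several forms, and the plainest form is a barrier of 26.4 kcal/mol in free energy (harmonic, 1 atm) above the reactant at its lowest located minimum at ωB97M-V/def2-TZVP//B3LYP-D3(BJ)/def2-SVP in the gas phase. A different treatment of the soft vibrations yields a barrier of 26.1 kcal/mol in free energy (low modes after Grimme, 1 atm) above the reactant at its lowest located minimum at ωB97M-V/def2-TZVP//B3LYP-D3(BJ)/def2-SVP in the gas phase. Changing the standard state leaves a barrier of 26.1 kcal/mol in free energy (low modes after Grimme, 1 M) above the reactant at its lowest located minimum at ωB97M-V/def2-TZVP//B3LYP-D3(BJ)/def2-SVP in the gas phase, beside a barrier of 26.4 kcal/mol in free energy (harmonic, 1 M) above the reactant at its lowest located minimum at ωB97M-V/def2-TZVP//B3LYP-D3(BJ)/def2-SVP in the gas phase.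

There is one more choice: where does the count start? The path has a starting point of its own, and from there the calculation has a barrier of 24.3 kcal/mol in electronic energy above the minimum at the reactant end of the path at ωB97M-V/def2-TZVP//B3LYP-D3(BJ)/def2-SVP in the gas phase.

Finally, where does the step lead? The step has a reaction energy in electronic energy between the separate, relaxed molecules of the two sides at ωB97M-V/def2-TZVP//B3LYP-D3(BJ)/def2-SVP in the gas phase that comes to -3.4 kcal/mol. The blind forecast of -4.0 kcal/mol for the reaction energy in electronic energy between the separate, relaxed molecules of the two sides at ωB97M-V/def2-TZVP//B3LYP-D3(BJ)/def2-SVP in the gas phase lies 0.6 kcal/mol under the calculated value and counts as a hit. The path has a reaction energy in electronic energy between the minima at the two ends of the path at ωB97M-V/def2-TZVP//B3LYP-D3(BJ)/def2-SVP in the gas phase that comes to -4.8 kcal/mol. It also has a reaction energy in electronic energy between the minima at the two ends of the path at B3LYP-D3(BJ)/def2-SVP in the gas phase that comes to -7.3 kcal/mol.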